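`C1CC1[NH2+:9][BH3-:3].C[N:4]=[CH2:8]`

Which bonds have to be made and broken? Read H9-N4, H3-C8, H9-N9 and B3-H3 off the reaction as drawn: `C1CC1[NH2+:9][BH3-:3].C[N:4]=[CH2:8]>>C1CC1[NH:9][BH2:3].C[NH:4][CH3:8]`. As drawn, from left to right, this step is a transfer of two hydrogens from an amine borane to an imine.

What do you have on the left? The amine borane, `[BH3-:3][NH2+:9]C1CC1`, has N9 carrying H9, B3 and a three-membered carbon ring, while B3 carries H3 and two further hydrogens. As drawn, N9 has a formal plus charge and B3 a formal minus charge. The imine, `[CH2:8]=[N:4]C`, has a double bond between C8 and N4, with a methyl group on N4 and two hydrogens on C8. Where does each hydrogen go? You take H9 from nitrogen to nitrogen: H9-N9 breaks and H9-N4 forms. You take H3 from boron to carbon: B3-H3 breaks and H3-C8 forms. C8-N4 drops to a single bond. And what is new on the right? You get `[BH2:3][NH:9]C1CC1`, with N9 and B3 neutral as drawn, and `C[NH:4][CH3:8]`, whose N4 bears the former H9 and whose C8 is now a methyl group bearing the former H3.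

Measured from the separated molecules, the two barriers share one level, B3LYP-D3(BJ)/def2-SVP, which also gave geometries and harmonic frequencies; each gas counts as ideal, 1 atm, 298.15 K; in this class two molecules meet at the saddle point. Three terms lead from the electronic barrier to the free energy of activation: zero-point energy, thermal enthalpy, and minus the temperature times the entropy, each as a change. The electronic barrier of this step, 4.5 kcal/mol, becomes 14.6 kcal/mol in free energy: the correction amounts to +10.1 kcal/mol. By itself the entropy term is +12.4 kcal/mol: two molecules that moved freely are one unit at the saddle point, and that motion is now vibration. With 122 of the class's steps counted the median correction is +10.4 kcal/mol; four in five range from +9.2 kcal/mol to +11.7 kcal/mol; the step told here lies inside that range. Once 10.4 kcal/mol was added, the electronic barrier came within the margin, 1.3 kcal/mol, of the barrier in free energy in at least four of five counted steps; estimate a further step likewise. Checked on this step itself: 14.9 kcal/mol from the rule, 14.6 kcal/mol from the calculation, a distance of 0.3 kcal/mol, inside the margin. On the same geometries the more reliable ωB97M-V/def2-TZVP gives this step an electronic barrier of 12.5 kcal/mol.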